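The question: in the step `C[C:3](=O)[O:4]/[C:2](C)=[N:9]/CC#N>>C[C:3](=O)[N:9](CC#N)[C:2](C)=[O:4]`, which bonds are made and broken, and what stands at the reacting atoms on each side? The step drawn here, read from left to right, is a Mumm rearrangement. The bond to be made is N9-C3, and the bond to be broken is O4-C3. The reactant is an isoimide, in which O4 links C2 and C3. C3 is an acetyl carbon: it bears a methyl group and a doubly bonded oxygen that carries no label, and its third partner is O4. C2 bears a methyl group, O4 and a double bond to N9. N9 has C2 as one partner and, as the other, the methylene carbon of a cyanomethyl group, whose methylene carbon bears the cyano group. N9 carries no hydrogen on either side. The product is an imide: N9 bears two acetyl groups, one through C2 and one through C3, along with that methylene carbon. C3 passes from O4 to N9. C2-O4 rises to a double bond, and O4 ends with C2 as its sole partner. C2-N9 drops to a single bond. All energies are electronic energies in the gas phase; one set of geometries, optimised at B3LYP-D3(BJ)/def2-SVP, serves both levels; a reaction energy is the difference between the reactant and the product, each at its lowest located minimum. This step's reaction energy is -19.4 kcal/mol at B3LYP-D3(BJ)/def2-SVP and -15.0 kcal/mol at ωB97M-V/def2-TZVP: a shift of +4.4 kcal/mol. For this class (147 counted steps), the shift has its median at +2.3 kcal/mol; +1.5 kcal/mol to +3.1 kcal/mol holds eight of ten; this step, one of those counted, lies over that span. On a further step of the class, its reaction energy at B3LYP-D3(BJ)/def2-SVP plus 2.3 kcal/mol stands for the one at ωB97M-V/def2-TZVP, with a margin of 0.8 kcal/mol, as far as that span reaches from the median; such a margin covers the move from one level to the other and says nothing of the error left at the second. This step by the rule: -19.4 kcal/mol plus 2.3 kcal/mol comes to -17.1 kcal/mol; the calculation at ωB97M-V/def2-TZVP has -15.0 kcal/mol; the difference, 2.1 kcal/mol, is outside the margin.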